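I start with what is drawn. The reactant is `C=[C:9]([NH:5]C)[CH2:1]OC`. C9 sits in the middle. It carries a terminal methylene group by a double bond, the nitrogen N5 and the carbon C1. N5 bears a methyl group and one hydrogen. C1 bears a methoxy group and the hydrogen H1.

The product is `C=[C:9]([NH2+:5]C)[CH-:1]OC`. N5 now has a positive formal charge and C1 a negative one. What has to happen? C1-H1 breaks. N5-H1 forms. The heavy atoms stay joined as they were. H1 goes from C1 to N5, and only C9 lies between these two. So the reacting atoms C1, C9, N5 and H1 make a ring of four atoms at the transition state.

Now the expectations, taken from the structures alone. The forecaster reasoned that a neutral molecule would turn into a charge pair with no surroundings to steady it. It thought that spreading the negative charge toward the terminal methylene and the nearby methoxy oxygen would help only weakly. It reasoned that protonating N5 would switch off the conjugation of the nitrogen with the double bond. The product should therefore lie high, and the transition state was expected to look like the product and to come late. The forecaster argued that the four-centre arrangement with its bent bridge would add cost, and that carbon would be a reluctant proton donor. The barrier was expected to be very high on that account. On the sequence, the forecaster reasoned that the stretching of the bond from carbon to hydrogen would lead, and that the new bond to nitrogen would tighten only once the proton was largely free. It expected a single proton jump with no plateau, so the path should run in one stage.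

I now walk the path. Two conventions come in here. For the energies, energies are given in electronic energy at B3LYP-D3(BJ)/def2-SVP in the gas phase, unless something else is named, and a barrier is counted from the minimum at the reactant end of the path. For the bonds, the bond orders are of Wiberg's kind, in the IAO basis and the charges are IAO charges.

I look at where H1 stands near the reactant end of the stretch. The calculation gives a clear position: at 2% of the stretch of the path in which the bonds change the electronic energy at B3LYP-D3(BJ)/def2-SVP in the gas phase is 28.7 kcal/mol above the minimum at the reactant end of the path, with N5-H1 at 1.87 Å (bond order 0.03), C1-H1 at 1.11 Å (0.87).

Next I want the top of the path. Where does it lie? The calculation says that the transition state lies at 64% of the stretch of the path in which the bonds change. On the placement, the blind forecast that the transition state would be late holds: judged by how far the bond changes have come, the transition state is late.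

How high is it? The calculation gives a barrier of 74.9 kcal/mol in electronic energy above the minimum at the reactant end of the path at B3LYP-D3(BJ)/def2-SVP in the gas phase. On the same geometry, the second method gives a barrier of 75.6 kcal/mol in electronic energy above the minimum at the reactant end of the path at ωB97M-V/def2-TZVP//B3LYP-D3(BJ)/def2-SVP in the gas phase. On the height, the blind forecast of 55.0 kcal/mol for the barrier in electronic energy above the minimum at the reactant end of the path at B3LYP-D3(BJ)/def2-SVP in the gas phase came out 19.9 kcal/mol too low.

Which of the two bonds to H1 moves when? On the sequence, the blind forecast that C1-H1 would change before N5-H1 along the path does not hold: along the path C1-H1 and N5-H1 change together. On the shape of the path, the forecast that the path would run in one stage holds: along the path the bonds change in one stage.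

What is left is the product end. I look again at H1 and its two partners. According to the calculation, at 99% of the stretch of the path in which the bonds change the electronic energy at B3LYP-D3(BJ)/def2-SVP in the gas phase is 69.5 kcal/mol above the minimum at the reactant end of the path, with N5-H1 at 1.06 Å (bond order 0.78), C1-H1 at 2.00 Å (0.07).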